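`N[C:7]1([N:3]=[C:5]=O)CC[CH2:6]1`

C6-C5 has to be made and C6-C7 has to be broken in `N[C:7]1([N:3]=[C:5]=O)CC[CH2:6]1>>N[C:7]1=[N:3][C:5](=O)[CH2:6]CC1`. A class here gathers steps in which the same bonds change; in this step a carbon-carbon bond forms, a carbon-carbon bond breaks, a carbon-nitrogen single bond becomes a double bond and a carbon-nitrogen double bond becomes a single bond; its fellow members are steps that start from one molecule, from two public data sets, recomputed here. In the steps of one class the same bonds change and the same ones share an atom; the members have at most 10 non-hydrogen atoms.

The starting molecule is a cyclobutane with an amino group and an isocyanate group on the same ring carbon, C7. C7 has four neighbours and no hydrogen: the amino nitrogen, the isocyanate nitrogen N3, the ring methylene C6 and the second ring methylene on its other side. The isocyanate group runs from C7 through N3 to C5, with a double bond from N3 to C5 and a double bond from C5 to oxygen. C5 has only those two neighbours and carries no hydrogen. C6 carries two hydrogens and is bonded to C7 and to a further ring methylene. Along the chain C5, N3, C7, C6, three bonds separate C5 from C6 in the reactant.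

At the saddle point, C5, C6, C7 and N3 form a ring of four atoms. In the same step C7-N3 rises to a double bond and C5-N3 drops to a single bond.

The product has a six-membered ring that holds N3 and C5 besides the four carbons of the cyclobutane. C7 now has three neighbours, one of them the amino nitrogen, and C5 is a carbonyl carbon bonded to N3 and C6.

One level throughout, B3LYP-D3(BJ)/def2-SVP, geometries and harmonic frequencies included; 298.15 K, an ideal gas at 1 atm; in this class one molecule passes through the saddle point; each barrier is taken from the minimum at the reactant end of the path. A Gibbs free energy of activation adds to the electronic barrier the changes in zero-point energy, thermal enthalpy and, times minus the temperature, entropy. -0.4 kcal/mol: that is the correction of this step, whose barrier is 44.8 kcal/mol in electronic energy and 44.4 kcal/mol in free energy. 139 steps of the class are counted: their median correction is -2.2 kcal/mol, and four of five run from -4.0 kcal/mol to -0.6 kcal/mol; this step's correction lies over that range. On a further step of the class take 2.2 kcal/mol off the electronic barrier and keep a margin of 1.8 kcal/mol: that held in at least four of five counted steps. On this step the rule predicts 42.6 kcal/mol, the calculation finds 44.4 kcal/mol, 1.8 kcal/mol away, inside the margin; the margin is the greater distance from the median to an end of the range, so a step past the end nearer the median may still fall inside it.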